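Notes to self, bonds to track in `c1([nH]ncc1)-c1c(cccn1)COc1c([CH:3]=[O:1])cc(nc1)OC.N1(C(=C(S[C:9]1)C)C)C.CO>>[C@H:3]([O-:1])([c:9]1[n+](C)c(c(C)s1)C)c1c(cnc(OC)c1)OCc1c(nccc1)-c1ccn[nH]1.CO`: C3-C9 forms, and C3-O1 falls to a single bond.

The step is an addition of an N-heterocyclic carbene to an aldehyde, with methanol beside the oxygen.

Now the drawing, group by group. C3 is the aldehyde carbon of the substrate, and it stands on a pyridine ring. That ring also carries a methoxy group. A ring carbon next to the one bearing C3 carries an ether oxygen, and the arm behind this oxygen holds a second pyridine ring with a pyrazole on it. The trimethylthiazolylidene is a five-membered ring holding sulfur and nitrogen, with three methyl groups. C9 is the ring carbon between sulfur and nitrogen, drawn with no hydrogen. The methanol appears unchanged on both sides.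

In the product, C3 carries its hydrogen, O1, the pyridine ring and C9. O1 has a formal negative charge, and the ring nitrogen has a formal positive one.

The drawing leaves the numbers open. How close are C3 and C9 at the saddle? The optimised structure shows C3-C9 measuring 2.27 Å at the transition state, beside C3-C9 of length 1.53 Å at the product end.

The bond orders are of Wiberg's kind, taken from GFN2-xTB. How much bonding do the two carbons share at the saddle point, and how much double-bond character remains between C3 and O1? The computation gives C3-C9 with a bond order of 0.25 in the transition state, and C3-O1 with a bond order of 1.65.

Next, the energies. Numbers mean gas-phase free energy (298 K, 1 atm, Grimme's treatment of low modes), counted from the minimum on the reactant side; at the reactant end the molecules lie together as one complex. Both geometries and energies were computed with the neural network potential OrbMol v2. The potential mimics ωB97M-V/def2-TZVPD. A small network taught on like steps at the potential's target DFT level adjusted the electronic energies and left the geometries unchanged.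

How high is the climb? The computed answer is a barrier that comes to 3.3 kcal/mol. And where does the step come out? For the step as a whole, the computation returns an energy change of -12.8 kcal/mol between the two end minima, the products staying together as one complex. The barrier counts from a single conformer and arrangement of the partners, and a lower one may exist. Not drawn is a hydrogen bond at all three points, from a hydrogen on nitrogen to O1. The drawing leaves out a hydrogen bond from a hydroxyl hydrogen of the methanol to O1, present at all three points. In one direction, forward or back, the barrier is near the method's error. The correction enters the electronic energy only, and the thermal terms are the potential's own.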